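In `C=C/[CH:3]=[N+:6](/C)[CH2-:5].Cl[C:7]#[CH:9]>>C=C[C@@H:3]1[N:6](C)[CH2:5][CH:9]=[C:7]1Cl`, a vinyl group and a hydrogen sit on C3, a methyl group sits on N6, and C5 is a methylene end. The formal positive charge lies on N6 and the formal negative charge on C5, which makes this molecule a neutral three-atom chain with N6 at its centre and a double bond drawn between C3 and N6. Its partner is chloroacetylene, with chlorine on C7, hydrogen on C9 and a triple bond between those two carbons. Two bonds form, C3-C7 and C5-C9, each joining an end of the chain to a carbon of the triple bond. C3-N6 drops to a single bond, and the triple bond C7-C9 becomes a double bond. The new ring has five atoms, in which N6 is a neutral nitrogen, C3 is a saturated carbon bearing the vinyl group, and C7 is an alkene carbon bearing chlorine.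

The numbers of 33 reactions of our own computing, each, as drawn, a 1,3-dipolar cycloaddition of an azomethine ylide to an alkyne, stand together on a card (a summary in numbers, counted over reactions of one class) of this reaction's class; without exception they pair an azomethine ylide with a terminal alkyne; the card takes, of each reaction, the path that bonds the substituted carbon of the alkyne to the substituted carbon end of the dipole and takes the dipole in the form with the group on its substituted carbon end trans to its N-methyl group; their size: 8 to 11 non-hydrogen atoms in all. Electronic energies throughout, at ωB97M-V/def2-TZVP//B3LYP-D3(BJ)/def2-SVP in the gas phase; barriers are measured from the separated molecules. From -1.0 kcal/mol to 3.8 kcal/mol run the middle eight tenths of the card's barriers; the median of all is 1.0 kcal/mol; a minus sign means a saddle point that lies below the separated molecules. As an estimate for a member left out, the median of the others has a mean absolute error of 1.9 kcal/mol; for 58% of the members it lies within two kcal/mol. Left out in its turn, this reaction is given 1.1 kcal/mol. This reaction's own calculation finds a barrier of 0.4 kcal/mol. The range of eight in ten of the card's barriers has this one inside it. The estimate came out 0.7 kcal/mol too high, a miss smaller than the card's mean error of 1.9 kcal/mol. The card tells the two forming bonds by their length: in each of its reactions the shorter one and the longer one; at the saddle point, the shorter forming bond (C5-C9 here) measures 2.29 Å to 2.53 Å in eight of ten of the card's reactions, 2.44 Å by the card's estimate and 2.49 Å in the calculation; the longer forming bond (C3-C7 here) measures 2.52 Å to 2.72 Å in eight of ten of the card's reactions, 2.61 Å by the card's estimate and 2.57 Å in the calculation.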